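Let us put `COc1cccc([C:9]2=[C:5](C#N)[C@@H:6]3[CH:1]=[CH:2][C@H:7]2O3)c1` on the board and read off the atoms that react. C9 carries the aryl ring, and C5, its partner in the double bond, carries the cyano group. C6 and C7 are the two bridgeheads: each is bonded to the bridging oxygen, C6 to C5 and C7 to C9, and C1 and C2 form the second double bond of the bicycle. The whole reaction is `COc1cccc([C:9]2=[C:5](C#N)[C@H:6]3O[C@@H:7]2[CH:2]=[CH:1]3)c1>>COc1cccc([C:9]#[C:5]C#N)c1.o1[cH:6][cH:1][cH:2][cH:7]1`. Two bonds break, C6-C5 and C7-C9. C6, C1, C2 and C7 leave with the oxygen as furan, and C9 and C5 stay joined in the alkyne, drawn with a triple bond between them and the cyano group still on C5.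

All five members share this. What differs is the group on C9, and the difference lies on the aryl ring, never on a reacting atom. Three members carry a methoxy group: in the 3-methoxyphenyl member it stands meta to the ring carbon bonded to C9, in the 2-methoxyphenyl member `COc1ccccc1C1=C(C#N)[C@@H]2C=C[C@H]1O2` ortho, and in the 4-methoxyphenyl member `COc1ccc(C2=C(C#N)[C@@H]3C=C[C@H]2O3)cc1` para. Two members carry a carbonyl group para to that carbon: the 4-(methoxycarbonyl)phenyl member `COC(=O)c1ccc(C2=C(C#N)[C@@H]3C=C[C@H]2O3)cc1` and the 4-acetylphenyl member `CC(=O)c1ccc(C2=C(C#N)[C@@H]3C=C[C@H]2O3)cc1`. How high is the climb for each of them, and what else varies from member to member?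

A word on the energies: barriers are counted from the reactant at its lowest located minimum; unless something else is named they are given in electronic energy, in the gas phase, at ωB97M-V/def2-TZVP//B3LYP-D3(BJ)/def2-SVP. We begin with the meta methoxy group against the para ester group: the barrier in electronic energy above the reactant at its lowest located minimum at ωB97M-V/def2-TZVP//B3LYP-D3(BJ)/def2-SVP in the gas phase for the 3-methoxyphenyl member, 40.9 kcal/mol, is higher than that for the 4-(methoxycarbonyl)phenyl member, 39.7 kcal/mol. Now the ortho methoxy group beside the para ketone: the barrier in electronic energy above the reactant at its lowest located minimum at ωB97M-V/def2-TZVP//B3LYP-D3(BJ)/def2-SVP in the gas phase for the 2-methoxyphenyl member, 40.5 kcal/mol, and that for the 4-acetylphenyl member, 39.7 kcal/mol, are about the same. For the para methoxy group the calculation has a barrier of 40.2 kcal/mol in electronic energy above the reactant at its lowest located minimum at ωB97M-V/def2-TZVP//B3LYP-D3(BJ)/def2-SVP in the gas phase for the 4-methoxyphenyl member. Over all five we are looking at a range of 1.2 kcal/mol between the lowest and the highest value of the barrier in electronic energy above the reactant at its lowest located minimum at ωB97M-V/def2-TZVP//B3LYP-D3(BJ)/def2-SVP in the gas phase in the series.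

Now the reaction energies. The meta methoxy group comes with a reaction energy of 18.6 kcal/mol in electronic energy between the separate, relaxed molecules of the two sides at ωB97M-V/def2-TZVP//B3LYP-D3(BJ)/def2-SVP in the gas phase for the 3-methoxyphenyl member. For the para ester group we write a reaction energy of 18.0 kcal/mol in electronic energy between the separate, relaxed molecules of the two sides at ωB97M-V/def2-TZVP//B3LYP-D3(BJ)/def2-SVP in the gas phase for the 4-(methoxycarbonyl)phenyl member. The para ketone has a reaction energy of 18.1 kcal/mol in electronic energy between the separate, relaxed molecules of the two sides at ωB97M-V/def2-TZVP//B3LYP-D3(BJ)/def2-SVP in the gas phase for the 4-acetylphenyl member. On the board next goes the ortho methoxy group, with a reaction energy of 18.0 kcal/mol in electronic energy between the separate, relaxed molecules of the two sides at ωB97M-V/def2-TZVP//B3LYP-D3(BJ)/def2-SVP in the gas phase for the 2-methoxyphenyl member. The para methoxy group comes with a reaction energy of 17.3 kcal/mol in electronic energy between the separate, relaxed molecules of the two sides at ωB97M-V/def2-TZVP//B3LYP-D3(BJ)/def2-SVP in the gas phase for the 4-methoxyphenyl member.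

Then the bonds themselves. By bond order is meant the Wiberg bond order in the IAO basis, by charge the IAO charge, at B3LYP-D3(BJ)/def2-SVP. Where on the path does the saddle point stand, and how far have C6-C5 and C7-C9 come there? The transition state is late in all five members. We take the three methoxy places in turn. At the meta place, C6-C5 stands at 67% of its change in bond order at the transition state of the 3-methoxyphenyl member, and C7-C9 stands at 54% of its change in bond order. At the ortho place, C6-C5 stands at 66% of its change in bond order at the transition state of the 2-methoxyphenyl member, and C7-C9 stands at 56% of its change in bond order. At the para place, C6-C5 stands at 65% of its change in bond order at the transition state of the 4-methoxyphenyl member, and C7-C9 stands at 55% of its change in bond order.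

One bond also has a distance we can write down. Across the three methoxy places the optimised structures have a C7-C9 distance of 2.05 Å at the transition state of the 3-methoxyphenyl member, a C7-C9 distance of 2.08 Å at the transition state of the 2-methoxyphenyl member and a C7-C9 distance of 2.08 Å at the transition state of the 4-methoxyphenyl member. The two para carbonyl groups have a C7-C9 distance of 2.06 Å at the transition state of the 4-(methoxycarbonyl)phenyl member and a C7-C9 distance of 2.06 Å at the transition state of the 4-acetylphenyl member.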